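The forecaster thought at once of the short tether between the two reacting parts of the chain.

The step is drawn as `CO[C:3](=[CH2:8])/[CH:1]=[CH:6]/COC/[CH:9]=[CH:2]/Cl>>CO[C:3]1=[CH:1][C@@H:6]2COC[C@H:9]2[C@H:2](Cl)[CH2:8]1`. The step drawn here, read from left to right, is an intramolecular Diels-Alder reaction.

What can be read from the drawing alone? The carbons C8, C3, C1 and C6 make up the diene, with a methoxy group on C3. The alkene of C9 and C2 carries a chlorine on C2. A methylene, an ether oxygen and a second methylene link C6 to C9. Two new bonds form, C8-C2 and C6-C9. C3-C1 rises to a double bond, while C8-C3, C1-C6 and C2-C9 each drop to a single bond. The product holds a six-membered carbon ring fused to a five-membered ring that contains the oxygen.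

How long should the two new bonds be at the transition state? The forecaster reasoned that the three-atom tether keeps C6 and C9 close, so the C6-C9 distance should be the tighter of the two. It reasoned that the distal C8-C2 distance should stay markedly longer.

How high should the barrier be? The forecaster reasoned that the methoxy group on C3 should lift the occupied orbital of the diene. It thought the chlorine on C2 would make the alkene a modest acceptor. It judged that the alkene would be a partner of no strong activation. The forecaster assumed that closing the five-membered ring would cost part of what the tether gains. The forecaster concluded that the barrier should stay ordinary for a reaction of this class.

Where on the path should the transition state lie? The forecaster pictured both new bonds still distant from their final lengths, and it concluded that the transition state should sit near the middle of the path.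

So how long are the two bonds in the optimised structure? The transition state is trans in shape: the two rings meet at a reacting carbon-carbon bond, and the ring fusion is trans. The distal bond comes out with C8-C2 measuring 2.28 Å at the transition state. The forecast of 2.45 Å for C8-C2 came out 0.17 Å too long. For the tethered bond, the structure shows C6-C9 measuring 2.17 Å. The forecast of 2.15 Å for C6-C9 came out 0.02 Å too short, which counts as a hit. The path ends with C8-C2 measuring 1.53 Å at the product end of the path and C6-C9 measuring 1.53 Å.

How high is the climb to this structure? What follows is electronic energy at ωB97M-V/def2-TZVP on geometries from B3LYP-D3(BJ)/def2-SVP in the gas phase, with each barrier counted from the minimum at the reactant end of the path, wherever nothing else is named. The calculation gives a barrier that comes to 30.1 kcal/mol in electronic energy above the minimum at the reactant end of the path at ωB97M-V/def2-TZVP//B3LYP-D3(BJ)/def2-SVP in the gas phase. The blind forecast of 25.0 kcal/mol for the barrier in electronic energy above the minimum at the reactant end of the path at ωB97M-V/def2-TZVP//B3LYP-D3(BJ)/def2-SVP in the gas phase came out 5.1 kcal/mol too low. Across the whole step the path arrives at a reaction energy that comes to -36.4 kcal/mol in electronic energy between the minima at the two ends of the path at ωB97M-V/def2-TZVP//B3LYP-D3(BJ)/def2-SVP in the gas phase.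

What happens to the charges on the four reacting end carbons? The bond orders are of Wiberg's kind, in the IAO basis and the charges are IAO charges, at B3LYP-D3(BJ)/def2-SVP. The diene chain starts with C8 with a charge of -0.40 e at the reactant end of the path, and the computed structure at the top has C8 with a charge of -0.34 e at the transition state. Its other end starts with C6 with a charge of -0.14 e at the reactant end of the path, and the top has C6 with a charge of -0.10 e at the transition state. On the alkene the path starts with C2 with a charge of -0.15 e at the reactant end of the path, and the top has C2 with a charge of -0.15 e at the transition state. Its partner starts with C9 with a charge of -0.16 e at the reactant end of the path, and the top has C9 with a charge of -0.17 e at the transition state.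

How far has the bonding come at the top of the climb? The two new bonds show a C8-C2 bond order of 0.36 and a C6-C9 bond order of 0.35. Along the diene chain there stand a C3-C1 bond order of 1.30, a C8-C3 bond order of 1.44 and a C1-C6 bond order of 1.49. The alkene bond has a C2-C9 bond order of 1.48. On average the two forming bonds stand at 36% of their change in bond order. At the transition state, C6-C9 and C8-C2 are about equally far along. The path runs in one stage, with a synchronicity of 0.99 at the transition state. The blind forecast that the transition state would be central does not hold: the saddle point is early.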